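How high is the barrier on this axis? We start at the board with the drawing: `C[O:5][c:1]1ccc[cH:9][c:2]1-[c:6]1[n:7]c2ccc(-c3ccsc3)nn2[c:8]1-[c:3]1cccc(-c2ccccc2O)c1`. Our moving part is C2-C6, the bond that joins a benzene ring to the five-membered ring of a fused core. No bond forms or breaks: this is a turn about the bond between two aromatic rings, through the flat form. Next to the axis, C1 bears a methoxy group, C9 bears a hydrogen, C8 bears an aryl ring and N7 is bare. The six-membered ring of the core carries a thiophene ring, and the aryl ring on C8 carries a hydroxyphenyl group, but we leave both aside on the board for now. The source of both geometries and energies is the neural network potential OrbMol v2. Before we read any of its output, we look at what was forecast from the drawing alone.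

The forecaster saw only this drawing and the motion. Attention went to the flat form in which the hydrogen-bearing edge of the benzene ring pointed at the aryl-bearing side of the core. That hydrogen was pictured pressing into the ipso carbon and the face of the aryl ring, even with that ring turned away and the exterior angles of the five-membered ring splayed, and this contact was judged the main cost. On the other side, the methoxy oxygen faced the bare nitrogen with little crowding, but their lone pairs opposed each other and added a smaller penalty. Conjugation recovered on flattening was thought to repay part of the bill. The net barrier was put at a moderate height, and this flat form was rated the easier one, as the opposite form drove the methoxy group into the aryl ring. The starting minimum was pictured as clearly twisted, with the aryl group and the methoxy group both disfavouring planarity while conjugation resisted a fully perpendicular geometry.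

Now we turn to the calculation, taking the energies first and then the geometry. Gas-phase electronic energy is meant, counted from the starting minimum. We find a saddle point 8.8 kcal/mol above the start. The barrier belongs to a single initial conformer. The step ends 2.7 kcal/mol above its start, and we read 6.1 kcal/mol for the reverse step. On the board we now sketch the geometry along the path. At the transition state C1 faces N7 and C9 faces C8. The twist of one ring against the other goes from about 45° before the turn to 9° at the saddle and to about 60° after the turn, and the dihedral angle C1-C2-C6-C8 measures -170° in the transition structure. We look next at each edge of the benzene ring in turn. Where C1 passes N7, the nearest approach is O5···N7 at 2.64 Å, and where C9 passes C8, H9···C3 closes to 2.42 Å at the saddle point. Then we check the joining bond and the angle beside it. C2-C6 goes from 1.47 Å through 1.48 Å at the transition state to 1.48 Å, and the angle C9-C2-C6 reads 120° in the transition structure, against 119° before the turn and 120° after the turn. The potential was built to copy ωB97M-V with def2-TZVPD. We set the forecast beside these results. On the barrier the forecaster offered 6.0 kcal/mol, which is 2.8 kcal/mol too low. On the twist at the start the forecaster gave 50°, which is about 5° too wide. A second flat form, C1 beside C8, was left out.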